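I start at the reactant end of the path, with every drawn bond of the two molecules in place, and the job on the page is `C/[N+:5]([O-:7])=[CH:4]/C1CC1.O=C1OC[CH:6]=[CH:9]1>>C[N:5]1[O:7][C@@H:9]2C(=O)OC[C@@H:6]2[C@H:4]1C1CC1`. As drawn, from left to right, this step is a 1,3-dipolar cycloaddition of a nitrone to an alkene.

On the left stands the nitrone `C/[N+:5]([O-:7])=[CH:4]/C1CC1`. N5 carries a methyl group and the formal plus charge, O7 on N5 carries the formal minus charge, and C4, doubly bonded to N5, bears one hydrogen and the cyclopropyl ring. The alkene partner is `O=C1OC[CH:6]=[CH:9]1`, a ring of five atoms made up of a carbonyl carbon, a ring oxygen, a methylene carbon, C6 and C9. Its double bond joins C6 and C9. C9 is attached to the carbonyl carbon, and C6 is attached to the methylene carbon.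

Now read across to the right-hand side. C4-C6 is a new bond and O7-C9 is a new bond, so two bonds form in the same step. C4-N5 drops to a single bond, and C6-C9 drops to a single bond. The atoms C4, N5, O7, C9 and C6 close a new ring, which shares C6 and C9 with the old one. As drawn, the right-hand side has no formal charge on N5 or O7, and C4, C6 and C9 are all stereocentres.

The calculation follows the endo arrangement: the rest of the alkene's ring, the ring that holds C6 and C9, points to the side of N5, the middle atom of the dipole. At the transition state, the reacting atoms form a ring of five atoms.

What follows is electronic energy at B3LYP-D3(BJ)/def2-SVP in the gas phase, with each barrier counted from the complex of the two partners, wherever nothing else is named. By bond order is meant the Wiberg bond order in the IAO basis.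

Where does the transition state lie? The transition state comes at 49% of the stretch of the path in which the bonds change. The atoms to watch at this point are C4 and C6, then O7 and C9. At 49% of the stretch of the path in which the bonds change, the electronic energy at B3LYP-D3(BJ)/def2-SVP in the gas phase is 16.0 kcal/mol above the complex of the two partners, with C4-C6 at 2.03 Å (bond order 0.48), O7-C9 at 2.15 Å (0.33).

How far have the two new bonds come, going by bond order? The two forming bonds have made 42% of their change in bond order at the transition state, on average: by that measure (under 40% early, over 60% late) it is central; where it lies on the way, in per cent of the stretch, is another measure.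

How high is the climb? It comes out as a barrier of 16.0 kcal/mol at B3LYP-D3(BJ)/def2-SVP in the gas phase, in electronic energy, above the complex of the two partners, set beside a barrier of 19.5 kcal/mol at ωB97M-V/def2-TZVP//B3LYP-D3(BJ)/def2-SVP in the gas phase, in electronic energy, above the complex of the two partners. The path has a single stage.

Now look at C4-C6 and O7-C9. At 96% of the stretch of the path in which the bonds change, the electronic energy at B3LYP-D3(BJ)/def2-SVP in the gas phase is 7.0 kcal/mol below the complex of the two partners, with C4-C6 at 1.58 Å (bond order 0.93), O7-C9 at 1.60 Å (0.84). From the point at 96% of that stretch the energy has 6.7 kcal/mol yet to fall to the minimum at the product end of the path. For the whole step, the calculation gives a reaction energy of -13.7 kcal/mol at B3LYP-D3(BJ)/def2-SVP in the gas phase, in electronic energy, between the minima at the two ends of the path.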